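In `COc1ccc([CH2:3][C:9][Cl:4])cc1>>COc1ccc(/[CH:3]=[CH:9]\[Cl:4])cc1`, one bond has to be made, H3-C9, and one has to be broken, H3-C3. As drawn, from left to right, this step is a 1,2-shift of hydrogen in a singlet carbene.

The reactant is a two-carbon chain on a benzene ring. The ring carries a methoxy group on the carbon para to that chain, which makes it a para-methoxyphenyl group, with an oxygen between the ring and a methyl carbon. C3 is the benzylic carbon of the chain. It has four bonded neighbours: a ring carbon, C9 and two hydrogens, of which H3 is the one that moves. C9 is the carbene carbon. It has two bonded neighbours, C3 and Cl4, and bears no hydrogen. Chlorine therefore stands on the carbene carbon itself, and the aryl ring stands on the carbon next to it, the one that holds H3. Neither the reactant nor the product is drawn with a formal charge on any atom.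

In the product, H3-C9 is the new bond and C3-C9 rises to a double bond. C9 now bears Cl4 and the former H3, and C3 bears the ring and the remaining hydrogen, which gives each of these two carbons three bonded neighbours. The ring and Cl4 stand cis across the new double bond. C9-Cl4 is drawn as a single bond on both sides of the arrow. The methoxy group and the benzene ring are drawn the same on both sides as well.

Counted from the reactant at its lowest located minimum; in this class one molecule passes through the saddle point; all at B3LYP-D3(BJ)/def2-SVP, geometries and harmonic frequencies too, as an ideal gas at 298.15 K and 1 atm. Added here are the changes in zero-point energy and thermal enthalpy and the entropy term, which is minus the temperature times the change in entropy. This reaction's barrier: 8.2 kcal/mol in electronic energy, 7.3 kcal/mol in free energy; the correction is -0.9 kcal/mol. 117 reactions counted for the class: a median correction of -1.6 kcal/mol, four in five between -2.6 kcal/mol and -0.8 kcal/mol; here it lies inside that range. What to try on a further reaction of the class: take off 1.6 kcal/mol, allow a margin of 1.0 kcal/mol; at least four cases in five stayed inside that. For this reaction the median correction gives 6.6 kcal/mol, the computed barrier 7.3 kcal/mol: a gap of 0.7 kcal/mol, inside the margin.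

How often such an estimate holds was counted on some computed cases of the class; for further cases it may hold less often.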